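`CN1[CH2:1][CH:9]=[C:8](c2ncco2)[CH2:4]1`

The methylene carbons C1 and C4 both stand next to the ring nitrogen, which carries a methyl group, and an oxazole ring stands on C8, the neighbour of C4, in the step `CN1[CH2:1][CH:9]=[C:8](c2ncco2)[CH2:4]1>>Cn1[cH:1][cH:9][c:8](-c2ncco2)[cH:4]1.[H][H]`. The step drawn here, read from left to right, is a loss of dihydrogen from a five-membered ring (a 1,4-elimination across the ring). On the left stands one molecule, the dihydropyrrole `CN1[CH2:1][CH:9]=[C:8](c2ncco2)[CH2:4]1`, whose single ring double bond joins C9 and C8. Each methylene carbon bears two hydrogens; the ones that leave are H1 on C1 and H4 on C4, and no bond joins these two carbons. The oxazole ring is attached through its carbon between oxygen and nitrogen; C9, at the other end of the double bond, bears one hydrogen. On the right stand two molecules: the pyrrole `Cn1[cH:1][cH:9][c:8](-c2ncco2)[cH:4]1` and dihydrogen, `[H][H]`. H1-H4 is the new bond, and it makes up the whole of the dihydrogen molecule. C1-H1 and C4-H4 are gone, with C1 and C4 each bearing one hydrogen on the product side. Within the ring, C9-C8 drops to a single bond, C1-C9 rises to a double bond, and C8-C4 rises to a double bond. The level is B3LYP-D3(BJ)/def2-SVP in the gas phase, for geometries and harmonic frequencies too; in this class one molecule becomes two; the two reaction energies told here are taken between the separate, relaxed molecules of the two sides, as the product side's energy less the reactant side's. This step's reaction energy is 3.9 kcal/mol in electronic energy and -3.7 kcal/mol with zero-point energy: a correction of -7.6 kcal/mol. The correction is a change in zero-point energy, the energy that every vibration keeps even at absolute zero: where one molecule splits, some of its vibrations turn into translation and rotation of the two parts, which takes from the product side's zero-point energy. Over 8,144 computed steps of every class in which one molecule becomes two (up to 24 non-hydrogen atoms), the correction has a median of -3.8 kcal/mol, and four in five lie between -5.0 kcal/mol and -2.4 kcal/mol; without a class to go by, the estimate is the electronic reaction energy less 3.8 kcal/mol, give or take 1.4 kcal/mol. Counting this class alone, 210 steps give a median correction of -7.7 kcal/mol, four in five between -8.9 kcal/mol and -7.6 kcal/mol; this step lies at the upper end of that range. The finer rule puts the reaction energy with zero-point energy of a further step of the class at its electronic reaction energy less 7.7 kcal/mol, margin 1.2 kcal/mol, as far as that range reaches from the median; such a margin covers the correction alone and says nothing of how accurate either reaction energy is. The coarser rule, worked on this step, gives 0.1 kcal/mol where the calculation has -3.7 kcal/mol: 3.8 kcal/mol apart, outside the coarser rule's margin of 1.4 kcal/mol. The class's rule yields 3.9 kcal/mol less 7.7 kcal/mol, that is -3.8 kcal/mol, and leaves 0.1 kcal/mol to the computed -3.7 kcal/mol: inside the class's margin of 1.2 kcal/mol; here the class's rule comes nearer.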